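`C[C@@H:7]1[CH:2]=[C:4](c2ccncc2)[CH2:5][C:3](=O)[O:6]1`

Look at C5-C3 and C7-O6 in `C[C@@H:7]1[CH:2]=[C:4](c2ccncc2)[CH2:5][C:3](=O)[O:6]1>>C/[CH:7]=[CH:2]\[C:4](c1ccncc1)=[CH2:5].O=[C:3]=[O:6]`: which bonds have to be broken, and which have to be made? As drawn, from left to right, this step is a retro-hetero-Diels-Alder loss of carbon dioxide from a 3,6-dihydro-2-pyranone to a diene.

Let us read it off atom by atom, beginning with the reactant. You see a ring of six atoms, running C7, C2, C4, C5, C3, O6 and closed by the bond from O6 back to C7. C3 carries a carbonyl oxygen and is joined to O6, so C3 and O6 belong to the ester group of the ring. C2 and C4 share the one carbon-carbon double bond of the ring.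

What sits on these atoms? C7 bears a methyl group and a hydrogen, and it is a stereocentre as drawn. C2 bears a hydrogen. C4 bears a pyridyl group, a pyridine ring joined through the carbon opposite its nitrogen. C5 is a methylene group between C4 and the carbonyl carbon C3.

Now the changes. Two bonds break: C5-C3, between the methylene carbon and the carbonyl carbon, and C7-O6, between the methyl-bearing carbon and the ring oxygen. Both are single bonds in the reactant. Cutting both frees C3 and O6 from the carbon chain, so the ring opens into two molecules.

Does a new bond form between atoms that were apart? No, the drawing shows none. What changes is the order of bonds that stay. O6-C3 rises to a double bond, and C3 ends up with two double bonds to oxygen, in `O=C=O`. On the carbon side, C5-C4 rises to a double bond and C2-C7 rises to a double bond, while C4-C2 drops to a single bond.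

What is left of the carbon side? C7, C2, C4 and C5 form a chain with two double bonds, the diene `[CH2:5]=[C:4](/[CH:2]=[CH:7]\C)c1ccncc1`. The methyl group stays on C7, the pyridyl group stays on the inner carbon C4, and C5 is now a methylene end.

So how high is the saddle point on the way from the ring to these two molecules, and how far have the two breaking bonds come there?

A bond's progress is the share made of its change in Wiberg bond order from end to end of the path; the energies, electronic, in the gas phase, at B3LYP-D3(BJ)/def2-SVP, count from the minimum at the reactant end of the path. This step's barrier is 43.3 kcal/mol and its reaction energy +1.0 kcal/mol. At the saddle point C5-C3 measures 1.77 Å (bond order 0.62) and C7-O6 measures 2.26 Å (bond order 0.23). The 409 steps of its class, computed alike, have a median of 53% for how far the two breaking bonds have come at the saddle point, and eight of ten lie between 50% and 56%; here it is 55% on the mean: this step lies at the upper edge of that span. Up to a reaction energy of -0.4 kcal/mol, their median, these steps make up the half with the lower reaction energies, with saddle points at a median of 53%; the other half at 54%: in this class the two halves do not part clearly; this step is of the half with the higher reaction energies. Three classes, computed alike and ordered by their median reaction energies, each with that median and, behind it, the median of how far the bonds have come at its saddle points: an allylboration of an aldehyde, 67 steps: -36.4 kcal/mol, 38%; a 1,3-dipolar cycloaddition of a diazo compound to an alkene, 657 steps: -23.3 kcal/mol, 34%; this step's class, 409 steps: -0.4 kcal/mol, 53%. Over the steps of this step's class the bond in C5-C3's place is the further along at the saddle point in 0 of every 100, the one in C7-O6's place in 100; in 0 the two are level or no call can be made; in this step C7-O6 is the further along. At the more reliable ωB97M-V/def2-TZVP the median reaction energy for the 1,3-dipolar cycloaddition of a diazo compound to an alkene would be about -31 kcal/mol in place of -23.3 kcal/mol.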